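I read the drawing first: `CN(C)C(=O)[CH:5]=[N+:9]=[N-:3].C[C:1]#[C:8]c1ccoc1>>CN(C)C(=O)[C@H:5]1[N:9]=[N:3][C:8](c2ccoc2)=[C:1]1C`. C5 bears one hydrogen and the dimethylamide group. C5 is joined to N9, and N9 to N3. C1 bears a methyl group. C8 bears a furan ring. That is all the substitution around the reacting atoms, and I fix it in my mind before going on.

The step drawn here, read from left to right, is a 1,3-dipolar cycloaddition of a diazo compound to an alkyne.

Now I count what changes. Two bonds form, C5-C1 and N3-C8. The product ring has five atoms: C5, N9, N3, C8 and C1. C5-N9 drops to a single bond. C1-C8 is drawn triple on the left and double on the right.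

What could the structures alone suggest? The forecaster reasoned that the dimethylamide group would lower the highest occupied orbital of the dipole. The forecaster concluded that the dipole would be less nucleophilic than a simple alkyl diazo compound. The forecaster argued that the carbonyl should stay conjugated with the dipole during the approach. The forecaster reasoned that an internal alkyne would react less readily than a terminal one, since both of its carbons would have to bend. The forecaster expected the step to run downhill. The forecaster reasoned that pi bonds would be traded for sigma bonds and a ring.

I need a number now. The setting, unless another is named: electronic energy, ωB97M-V/def2-TZVP//B3LYP-D3(BJ)/def2-SVP, the gas phase, with a barrier measured from the separated molecules. The calculation finds a barrier that comes to 22.4 kcal/mol in electronic energy above the separated molecules at ωB97M-V/def2-TZVP//B3LYP-D3(BJ)/def2-SVP in the gas phase. On this height, the blind forecast of 18.0 kcal/mol for the barrier in electronic energy above the separated molecules at ωB97M-V/def2-TZVP//B3LYP-D3(BJ)/def2-SVP in the gas phase was 4.4 kcal/mol too low.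

I start from that bare electronic energy and add one term at a time. With the vibrational ground state counted, I write down a barrier that comes to 23.7 kcal/mol in electronic energy with zero-point energy above the separated molecules at ωB97M-V/def2-TZVP//B3LYP-D3(BJ)/def2-SVP in the gas phase.

The enthalpy of activation is the heat content of the saddle point minus that of the separated molecules, with zero-point and thermal terms included. Here I note a barrier that comes to 23.1 kcal/mol in enthalpy above the separated molecules at ωB97M-V/def2-TZVP//B3LYP-D3(BJ)/def2-SVP in the gas phase.

I move on to free energy and take a barrier that comes to 37.3 kcal/mol in free energy (harmonic, 1 atm) above the separated molecules at ωB97M-V/def2-TZVP//B3LYP-D3(BJ)/def2-SVP in the gas phase. Treating the low modes differently, I get a barrier that comes to 38.1 kcal/mol in free energy (low modes after Grimme, 1 atm) above the separated molecules at ωB97M-V/def2-TZVP//B3LYP-D3(BJ)/def2-SVP in the gas phase. I switch the standard state and have a barrier that comes to 35.4 kcal/mol in free energy (harmonic, 1 M) above the separated molecules at ωB97M-V/def2-TZVP//B3LYP-D3(BJ)/def2-SVP in the gas phase. With both choices changed, I arrive at a barrier that comes to 36.2 kcal/mol in free energy (low modes after Grimme, 1 M) above the separated molecules at ωB97M-V/def2-TZVP//B3LYP-D3(BJ)/def2-SVP in the gas phase.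

I keep the structures and change the method. On the geometries optimised at B3LYP-D3(BJ)/def2-SVP, the saddle point's and those of the minima on both sides, the barrier in electronic energy above the separated molecules in the gas phase comes to 17.4 kcal/mol at B3LYP-D3(BJ)/def2-SVP, 25.0 kcal/mol at B3LYP/6-31G(d), 15.3 kcal/mol at B3LYP-D3(BJ)/6-31G(d), 22.5 kcal/mol at ωB97X-D/6-311+G(d,p) and 22.4 kcal/mol at ωB97M-V/def2-TZVP.

I hold each one against the geometry's own level, one at a time. For the plain functional with the small basis, in electronic energy in the gas phase, the change from B3LYP-D3(BJ)/def2-SVP to B3LYP/6-31G(d)//B3LYP-D3(BJ)/def2-SVP raises the barrier, counted from the separated molecules, by 7.6 kcal/mol. Restoring the correction on that basis, in electronic energy in the gas phase, the change from B3LYP-D3(BJ)/def2-SVP to B3LYP-D3(BJ)/6-31G(d)//B3LYP-D3(BJ)/def2-SVP lowers the barrier, counted from the separated molecules, by 2.1 kcal/mol. For the remaining comparison, in electronic energy in the gas phase, the change from B3LYP-D3(BJ)/def2-SVP to ωB97X-D/6-311+G(d,p)//B3LYP-D3(BJ)/def2-SVP raises the barrier, counted from the separated molecules, by 5.1 kcal/mol.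

Where does the step lead? I note a reaction energy that comes to -45.8 kcal/mol in electronic energy between the minima at the two ends of the path at ωB97M-V/def2-TZVP//B3LYP-D3(BJ)/def2-SVP in the gas phase. I also note a reaction energy that comes to -41.3 kcal/mol in electronic energy between the minima at the two ends of the path at B3LYP-D3(BJ)/def2-SVP in the gas phase. I end on a reaction energy that comes to -50.6 kcal/mol in electronic energy between the separate, relaxed molecules of the two sides at ωB97M-V/def2-TZVP//B3LYP-D3(BJ)/def2-SVP in the gas phase. The blind forecast of -47.0 kcal/mol for the reaction energy in electronic energy between the separate, relaxed molecules of the two sides at ωB97M-V/def2-TZVP//B3LYP-D3(BJ)/def2-SVP in the gas phase was 3.6 kcal/mol too high.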